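How much of the carbon-bromine bond in allyl bromide remains at the transition state of this step?

The reaction as drawn: `O=C(OCC)c1[c:8](c2C(N(Cc3cccc(F)c3)CCn2c1)=O)[O-:7].C(=C)[CH2:1][Br:3]>>C(c1cc(F)ccc1)N1CCn2cc([c:8]([O:7][CH2:1]C=C)c2C1=O)C(=O)OCC.[Br-:3]`.

In kind, the step is an SN2 attack on an alkyl halide by an aryloxide.

I look at the substrate first. It has a five-membered ring fused to a six-membered lactam ring, and the two rings share a nitrogen. The lactam's own nitrogen carries a benzyl group with a fluorine on its aromatic ring. C8 is a carbon of the ester-bearing ring and holds O7, the oxygen with the formal negative charge. One ring neighbour of C8 carries the ethyl ester group, and the other carries the lactam carbonyl. In the allyl bromide, C1 is the methylene carbon between the vinyl group and Br3.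

Comparing the two sides, one bond forms, O7-C1, and one breaks, C1-Br3. In the product the allyl group is on O7 and bromide stands alone as an anion. C8-O7 is drawn single on both sides. How long are the reacting bonds at the saddle point? What bond orders do they have there? Which molecule gives up charge? How high is the barrier?

The computation gives C1-Br3 measuring 1.98 Å in the path's first minimum. The two reacting bonds then stand at 2.10 Å for O7-C1 and 2.45 Å for C1-Br3 at the saddle. The new carbon-oxygen bond shows an O7-C1 separation of 1.44 Å at the product end of the path.

Charges and Wiberg bond orders stem from GFN2-xTB. What remains of the bond to bromine is a C1-Br3 bond order of 0.50 in the transition structure, beside an O7-C1 bond order of 0.24. The link between the ring carbon and its oxygen carries a C8-O7 bond order of 1.41.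

And the charge? The substrate has given up charge at the saddle point, and the allyl bromide has taken up charge at the transition state.

What does this structure cost?

The origin of both energies and geometries is OrbMol v2 (a neural network potential).

Here, gas-phase free energy (Grimme's treatment of low modes, at 298 K and 1 atm) is meant, measured from the complex of the two partners, unless said otherwise. The calculation arrives at a 12.7 kcal/mol barrier. The path was followed from one initial conformer. The potential was fitted to ωB97M-V/def2-TZVPD.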